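Bonds first. The step as drawn is `CC(C)=CCc1c(O)c(c([c:3]c1)OC[CH:1]=[CH2:4])C(=O)c1c(cc(c2c1[C@@H]([C@H](CO2)C(C)C)O)C)O>>c12[C@@H]([C@H](COc1c(cc(O)c2C(c1c(c(c[c:3]2c1OC[CH:1][CH2:4]2)CC=C(C)C)O)=O)C)C(C)C)O`. C4-C3 has to form, and that is the one new bond I must make. Nothing is drawn as breaking. C4-C1 falls to a single bond. The drawing shows a six-membered ring closure by an aryl radical onto an allyl group.

Now the neighbours. C3 is the ring carbon with the open valence. On one side of it sits a ring carbon bearing a hydrogen. On the other sits the ring carbon that carries the oxygen of the allyl ether. C4 is the terminal methylene of the allyl group. C1 is the inner carbon, joined to the methylene on oxygen. In the product, C1 carries the open valence. The ring also bears a ketone, a hydroxyl group and a chain with a second alkene. I see no drawn bond change in that chain.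

Two questions now. How close are C4 and C3 at the saddle? What has happened to C4-C1 there? The computed structure has C4-C3 at 2.32 Å at the transition state and C4-C1 at 1.34 Å in the transition structure. For comparison I write down C4-C1 at 1.32 Å at the reactant end. Beside that I put C4-C3 at 1.51 Å at the product end of the path and C4-C1 at 1.48 Å at the product end of the path.

I turn to energies, and I fix the terms: energies are gas-phase electronic energy, counted from the minimum on the reactant side. Structures and energies were obtained with OrbMol v2 (a neural network potential). How high is the climb? The step has a barrier of 8.3 kcal/mol. Where does the step finish? The calculation finds a reaction energy that comes to -39.0 kcal/mol from the first minimum to the last. The path was traced from a single initial conformer. The potential mimics ωB97M-V in def2-TZVPD.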